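How far along its path does the saddle point lie in `N#CC[N:3]=[N+:5]=[N-:7].C[C:6]#[C:8]C#N>>C[c:6]1[n:7][n:5][n:3](CC#N)[c:8]1C#N`, and where does that place this step among its like?

Let us start with the bonds. Two have to be made: N3-C8 and N7-C6. No bond has to be broken outright: N5-N7 and C8-C6 both stay, as bonds of the new ring. That ring closes through the two new bonds. As drawn, from left to right, this step is a 1,3-dipolar cycloaddition of an azide to an alkyne.

Now take the partners one at a time. The azide `N#CC[N:3]=[N+:5]=[N-:7]` is a chain of three nitrogens, N3, N5 and N7. N5 is the middle atom and carries the formal plus charge. N7 is the terminal atom and carries the formal minus charge. N3 is the inner end of the chain, and it bears a methylene group. That methylene carries a cyano group, so the substituent on N3 is a cyanomethyl group. N7 bears no substituent.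

The alkyne `C[C:6]#[C:8]C#N` has its triple bond between C6 and C8. C6 bears a methyl group. C8 bears a cyano group, attached directly. Each reacting carbon of the alkyne thus carries one group, whereas the azide has its one group on N3.

Next, lay the two partners against each other as the drawing has them. The new bond N3-C8 joins the substituted end of the azide to the carbon with the cyano group. The new bond N7-C6 joins the terminal nitrogen to the carbon with the methyl group.

The product `Cc1nnn(CC#N)c1C#N` is a triazole, a five-membered ring of three nitrogens and two carbons, drawn with no formal charges. In the labelled form, `C[c:6]1[n:7][n:5][n:3](CC#N)[c:8]1C#N`, the ring atoms run N3, N5, N7, C6, C8 and back to N3. N3 keeps its cyanomethyl group and C8 keeps its cyano group, and these two ring atoms are neighbours. C6 keeps its methyl group and has N7 as a ring neighbour. N5 and N7 carry no substituent in the product. Every atom of the new ring comes from the two partners: three from the azide, two from the alkyne.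

Counted from the complex of the two partners, the energies are electronic, at B3LYP-D3(BJ)/def2-SVP in the gas phase; how far a bond has come is measured by the share made of its change in Wiberg bond order from end to end of the path. The barrier comes to 21.0 kcal/mol, the reaction energy to -60.4 kcal/mol. The saddle point in numbers: N3-C8 2.20 Å (bond order 0.25) and N7-C6 2.12 Å (bond order 0.32). At the saddle point the two forming bonds have come 23% of their way on the mean; its class, 145 steps computed alike, has a median of 22%, with eight of ten from 21% to 24%: this step lies at the upper edge of that span. These steps split at their median reaction energy, -66.6 kcal/mol: the more downhill half has its saddle points at a median of 21%, the other half at 22%: in this class the two halves do not part clearly; this step is of the less downhill half. Its class beside two others computed alike, in the order of their median reaction energies; each gives that median and the median of how far the bonds have come at the saddle points: this step's class, 145 steps: -66.6 kcal/mol, 22%; a 1,3-dipolar cycloaddition of an azide to an alkene, 434 steps: -21.0 kcal/mol, 35%; a retro-Diels-Alder loss of an alkyne from a 7-oxanorbornadiene to a furan, 90 steps: +11.2 kcal/mol, 60%.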